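Start with the groups that sit on the reacting atoms in `CC(C)(Br)[C:5]#[CH:9].C[S:8][OH:6]>>CC(C)(Br)/[CH:5]=[CH:9]/[S@@:8](C)=[O:6]`. Partner A is `[CH:9]#[C:5]C(C)(C)Br`, which bears C5 and C9, and partner B is `C[S:8][OH:6]`, which bears O6, H6 and S8. What do you see on the triple bond? C9 is the terminal carbon and carries one hydrogen. C5 carries a carbon that holds two methyl groups and a bromine. And on the other molecule? S8 carries a methyl group and O6, and O6 carries H6.

Now, what has to change? Two bonds form, C5-H6 and C9-S8, and one breaks, O6-H6. So H6 moves from O6 over to C5, and S8 bonds to C9 and keeps its methyl group and O6. As drawn, C5-C9 is a triple bond on the left and a double bond on the right, and S8-O6 goes from a single bond to a double bond. The step drawn here, read from left to right, is a syn addition of a sulfenic acid to an alkyne over five centres, giving the vinyl sulfoxide.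

That leaves you with some open questions. How far has each bond come at the transition state? Where does that point lie between reactant and product? Which partner gives electrons? What does it cost to bend each partner into shape? And how high is the climb?

Take the geometry. The optimised transition state has lengths of 1.57 Å for C5-H6 and 2.29 Å for C9-S8 and 1.10 Å for O6-H6 at the transition state. For comparison, the bond to be broken begins with O6-H6 at 0.97 Å at the reactant end of the path. The two new bonds come out as C5-H6 at 1.10 Å at the product end of the path and C9-S8 at 1.81 Å.

Lengths alone give you no percentage, so turn to bond orders. Bond orders are Wiberg bond orders in the IAO basis and charges are IAO charges, at B3LYP-D3(BJ)/def2-SVP. C5-H6 has covered 28% of the way to its product bond order at the transition state, and O6-H6 has covered 29% of the way to its product bond order. What about the bond to sulfur? C9-S8 has covered 51% of the way to its product bond order. C9-S8 is further along than C5-H6 at the transition state. And the hydrogen transfer? Along the path O6-H6 and C5-H6 change together. The old triple bond stands at a C5-C9 bond order of 2.33 at the transition state.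

Where on the way are you, then? The three forming and breaking bonds have made 36% of their change in bond order on average, and the transition state is early. How many stages does the path have? The path has a single stage.

Which partner gives electrons? Partner B has given up 0.24 e of charge at the transition state, and partner A has taken up 0.24 e of charge at the transition state. The orbitals point the same way: the gap from the HOMO of partner A to the LUMO of partner B at B3LYP-D3(BJ)/def2-SVP, 7.2 eV, is larger than the gap from the HOMO of partner B to the LUMO of partner A at B3LYP-D3(BJ)/def2-SVP, 5.1 eV. You can also look at the sulfur itself, which shows a charge of 0.33 e on S8 at the reactant end of the path and a charge of 0.66 e on S8 at the transition state.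

Now for the energies. Unless the sentence names something else, read every energy as electronic energy at ωB97M-V/def2-TZVP on geometries from B3LYP-D3(BJ)/def2-SVP in the gas phase and every barrier as measured from the separated molecules. What does the bending cost? The electronic distortion energy of partner B at B3LYP-D3(BJ)/def2-SVP in the gas phase, 11.2 kcal/mol, is smaller than that of partner A, 19.4 kcal/mol. Set against that bending cost, the calculation has an electronic interaction energy of -24.0 kcal/mol between the two distorted partners at the transition state at B3LYP-D3(BJ)/def2-SVP in the gas phase.

So how high is the climb? The calculation gives a barrier of 12.0 kcal/mol at ωB97M-V/def2-TZVP//B3LYP-D3(BJ)/def2-SVP in the gas phase, in electronic energy, above the separated molecules. And where does the step end? It ends with a -32.9 kcal/mol reaction energy at ωB97M-V/def2-TZVP//B3LYP-D3(BJ)/def2-SVP in the gas phase, in electronic energy, between the separate, relaxed molecules of the two sides.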